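How high is the barrier of this step, and how long is the forming bond at its transition state: `Cc1c(nc(o1)C1CCCCC1)[C@@H](O)CO[c:1]1ccc([cH:4][cH:7]1)C[C@H]1SC(=O)NC1=O.F[C:8](F)F>>C1CCCCC1c1nc([C@@H](O)CO[C:1]2[C@H:7]([CH:4]=C(C[C@@H]3C(NC(=O)S3)=O)C=C2)[C:8](F)(F)F)c(o1)C`?

The forecaster's first thought on seeing these structures was that the trifluoromethyl radical should be strongly electrophilic and should form a fairly strong carbon-carbon bond.

In kind, the step is an addition of a small carbon radical to a ring carbon of a six-membered aromatic ring.

Let us read the drawing together. C8 is the carbon of the radical. C7 is a ring carbon of the substrate, and it stands between C1 and C4. C1 bears the ether oxygen. In the product, C7-C8 forms, and C7 carries the trifluoromethyl group and one hydrogen. C1-C7 turns into a single bond, and so does C7-C4. The product is drawn with its radical centre on C1.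

Now back to the forecaster's reasoning. The forecaster reasoned that the addition should be clearly exothermic despite the lost aromatic ring. It reasoned that the alkoxy oxygen would make the ring electron-rich, and that attack next to that oxygen would put spin density on C1, where a lone pair of the oxygen could stabilise it. Polar charge transfer from the ring to the radical should further lower the transition state. Some repulsion from the neighbouring ether oxygen should remain, and disrupting the ring should still have a cost. From these points the forecaster inferred a figure for the barrier. The forecaster expected a transition state resembling the reactants, with C7-C8 much longer than in the product. The forecaster pictured an early radical addition, and it inferred a C7-C8 distance typical of one.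

With that reasoning laid out, we can turn to the numbers.

Barriers start from the isolated molecules, in gas-phase electronic energy.

The origin of the energies and coordinates is OrbMol v2 (a neural network potential).

Take the energy question to begin with. The calculation assigns this step a barrier of 2.3 kcal/mol. The path was traced from a single starting conformer.

The blind forecast of 3.0 kcal/mol for the barrier came out 0.7 kcal/mol too high.

The whole step comes with a reaction energy of -23.8 kcal/mol between the isolated, relaxed molecules of the two sides.

Now for the geometry, one picture at a time. The reactant ring has C1-C7 of length 1.39 Å at the path's start and C7-C4 measuring 1.39 Å at the path's start. The saddle point has C1-C7 of length 1.42 Å in the transition structure and C7-C4 measuring 1.41 Å at the saddle. The optimised product has C1-C7 measuring 1.51 Å at the path's product end, C7-C4 measuring 1.50 Å at the path's end and C7-C8 measuring 1.54 Å at the path's end.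

That leaves the bond you asked about. The saddle point shows C7-C8 measuring 2.19 Å in the transition structure.

The guess of 2.35 Å for C7-C8 proved 0.16 Å too long. The potential approximates ωB97M-V in def2-TZVPD. A fit to DFT on similar steps raised the energy of the separated reactants by four tenths of a kcal/mol.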